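Notes to self, structures only for now. On the ring of `CC(C)(C)[C@@H:7]1[C:4](=O)[CH:6]=[C:3]1Cl` the groups sit like this: C7 carries a tert-butyl group and one hydrogen, and it is the one stereocentre drawn; C4, bonded to C7, is the ketone carbon with its oxygen; C6 carries one hydrogen; C3 carries the chlorine and closes the ring back to C7. The whole reaction as drawn: `CC(C)(C)[C@@H:7]1[C:4](=O)[CH:6]=[C:3]1Cl>>CC(C)(C)/[CH:7]=[C:3](/Cl)[CH:6]=[C:4]=O`. The step drawn here, read from left to right, is an electrocyclic ring opening of a cyclobutenone to a vinylketene.

The ring has four members, all of them carbon, and it holds one carbon-carbon double bond, C6-C3. C7 is the one saturated ring atom, and it links the ketone carbon C4 to the chlorine-bearing C3. C4 has three neighbours: the oxygen, C6 and C7.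

Now the bonds. One bond breaks: C4-C7, the single bond between the ketone carbon and the carbon with the tert-butyl group, and the ring is lost with it. No new pair of atoms becomes bonded. The remaining changes are changes of order between atoms that are already neighbours: C4-C6 rises to a double bond, C3-C7 rises to a double bond, and C6-C3 drops to a single bond. The carbon-oxygen double bond is drawn double on both sides. The tert-butyl group, the chlorine and the hydrogens all stay on their atoms, so reactant and product are isomers.

What is new in `CC(C)(C)/[CH:7]=[C:3](/Cl)[CH:6]=[C:4]=O` is an open chain with a ketene end, C4 doubly bonded to both C6 and the oxygen, and an alkene C3-C7 that has the chlorine on C3 and the tert-butyl group on C7. C7 is no longer a stereocentre.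

In this class one molecule passes through the saddle point; level, geometries and harmonic frequencies: B3LYP-D3(BJ)/def2-SVP, gas phase; both barriers count from the reactant at its lowest located minimum. Added here is the change in zero-point energy, the energy that a molecule's vibrations keep even at absolute zero. A correction of -1.7 kcal/mol leads from 28.5 kcal/mol in electronic energy to 26.8 kcal/mol with zero-point energy. Four in five of 606 counted reactions of the class show a correction from -1.9 kcal/mol to -1.5 kcal/mol, median -1.7 kcal/mol. Among these reactions a correction of -1.7 kcal/mol brought the electronic barrier to the one with zero-point energy, within a margin of 0.2 kcal/mol, in at least four cases in five. 28.5 kcal/mol less 1.7 kcal/mol leaves 26.8 kcal/mol; computed: 26.8 kcal/mol; the gap, 0.0 kcal/mol, lies inside the margin.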